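`CCOC(=O)C(C)(C)[C:7]#[CH:3].C[S:2][OH:4]>>CCOC(=O)C(C)(C)[C:7](=[CH2:3])[S@:2](C)=[O:4]`

`CC(C)(c1cccc(Cl)c1)[C:7]#[CH:3].C[S:2][OH:4]>>CC(C)(c1cccc(Cl)c1)[C:7](=[CH2:3])[S@@:2](C)=[O:4]`

One class holds both reactions shown: taken from left to right as drawn, either one is a syn addition of a sulfenic acid to an alkyne over five centres, giving the vinyl sulfoxide.

Both reactions start from the same sulfenic acid, in which S2 carries a methyl group and O4, and O4 carries H4. Both alkynes end in the same unit: the terminal carbon C3 is triple-bonded to C7, and C7 is bonded to a quaternary carbon with two methyl groups. The left-hand side of each reaction is two separate molecules, the alkyne and the acid; the right-hand side is one molecule, the vinyl sulfoxide. For the ethoxycarbonyl member and the 3-chlorophenyl member alike, the right-hand side has two bonds that the left-hand side lacks, C3-H4 and C7-S2, and O4-H4 is gone. C3 is now a methylene end. C3-C7 is drawn as a double bond on the right-hand side, and the sulfur-oxygen bond is drawn as a double bond in the sulfoxide. The one changed group is the third substituent on the quaternary carbon. In the ethoxycarbonyl member it is an ester group, bonded through its carbonyl carbon; in the 3-chlorophenyl member it is a benzene ring, bonded through one ring carbon, with chlorine at the meta position. On both sides of each reaction this group stands on the atom next to C7, one atom removed from the atoms whose bonds change.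

The same structures, those optimised in the gas phase, are used in both media; a difference of 1.0 kcal/mol or less is too close to call; above that, the lower reaction energy is the more negative or less positive one; a reaction energy is, for both members, the difference between the separate, relaxed molecules of the two sides, left-hand side subtracted from right-hand side; neither the kind of energy nor the level changes: each number is an electronic reaction energy at B3LYP-D3(BJ)/def2-SVP.

The ethoxycarbonyl member has a reaction energy of -29.8 kcal/mol in the gas phase, the 3-chlorophenyl member one of -27.6 kcal/mol: the ethoxycarbonyl member is lower in reaction energy by 2.2 kcal/mol.

Taken in a conductor-like polarizable continuum model of toluene, the reaction energy is -28.4 kcal/mol in the ethoxycarbonyl member's case and -27.1 kcal/mol in the 3-chlorophenyl member's: a difference of 1.3 kcal/mol, and the ethoxycarbonyl member lies lower.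

Run the 3-chlorophenyl member's reaction forwards and the ethoxycarbonyl member's backwards, on paper: the energy of that exchange is the 3-chlorophenyl member's reaction energy less the ethoxycarbonyl member's.

The step from the gas phase to the conductor-like model of toluene changes the reaction energy of the ethoxycarbonyl member by +1.4 kcal/mol and that of the 3-chlorophenyl member by +0.5 kcal/mol; the difference between the two changes by 0.9 kcal/mol, from +2.2 kcal/mol to +1.3 kcal/mol.

Within the class (217 counted pairs from 172 reactions), a reaction energy shifts by 0.5 kcal/mol in the median, a difference by 0.3 kcal/mol (sizes only); eight in ten differences change by 0.5 kcal/mol at most; 144 pairs can be ranked in the gas phase, and in the conductor-like model of toluene the ranking is unchanged in 137, reversed in none and lost, as too close, in 7; this pair is part of that count.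

If the pair is a new one of this class, take the difference in the conductor-like model of toluene to be its value in the gas phase: within 0.5 kcal/mol of that value eight times out of ten; the ranking is kept in 137 of 144 ranked pairs; one reaction energy alone shifts by 0.5 kcal/mol in the median, more than the 0.3 kcal/mol of a difference but short of double; agreement between the two settings is counted; the accuracy of the continuum model is a separate matter.

Held against that rule, this pair's difference changes by 0.9 kcal/mol, outside the rule's 0.5 kcal/mol; the ranking is the same both times: the ethoxycarbonyl member lies lower in the gas phase and in the conductor-like model of toluene.

How often such an estimate holds was counted on some computed cases of the class; for further cases it may hold less often.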